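Where between the two starting molecules and the product does the transition state of this step lie? Here is the step as drawn: `CC[CH:8]=[N+:3]=[N-:6].COC[C:2]#[CH:4]>>CC[C@H:8]1[N:3]=[N:6][CH:4]=[C:2]1COC`. As drawn, from left to right, this step is a 1,3-dipolar cycloaddition of a diazo compound to an alkyne. For my notes: partner A is `CC[CH:8]=[N+:3]=[N-:6]`, which bears N3, N6 and C8, and partner B is `[CH:4]#[C:2]COC`, which bears C2 and C4.

Reading the drawing first. Partner A is a short chain with an ethyl group on C8; C8 is double-bonded to N3, and N3 is double-bonded to N6. N3 carries the formal plus charge and N6 the formal minus. Partner B has the triple bond C2-C4, with a methoxymethyl group on C2 and a hydrogen on C4. In the product, C8, N3, N6, C4 and C2 make up a five-membered ring. Two bonds form: C8-C2 and N6-C4. C8-N3 drops to a single bond, and the triple bond C2-C4 ends up as a double bond. N3-N6 is drawn double on both sides. The ethyl and methoxymethyl groups stay on the ring carbons that carry them.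

Open points: how long are the two new contacts at the saddle point, and how far has each come? What has happened to the bonds already there? Which partner gives up electrons? What does it cost to bend each partner into shape?

The calculation locates a saddle point with a single imaginary frequency of 424i cm-1 and lengths of 2.28 Å for C8-C2 and 2.30 Å for N6-C4 at the transition state. The finished ring has C8-C2 measuring 1.50 Å at the product end of the path and N6-C4 measuring 1.43 Å. For the bond orders, note that charges are IAO charges and bond orders are Wiberg bond orders in the IAO basis, at B3LYP-D3(BJ)/def2-SVP. On the new bonds, the bond order of C8-C2 at the transition state, 0.29, and that of N6-C4, 0.26, are about the same. On average the two forming bonds stand at 26% of their change in bond order at the transition state. The bonds already present show C8-N3 with a bond order of 1.30, N3-N6 with a bond order of 2.28 and C2-C4 with a bond order of 2.56. The transition state is early, and along the path the bonds change in one stage.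

Now the electrons. On partner A, C8 carries -0.25 e on C8 at the reactant end of the path and -0.14 e on C8 at the transition state. Across the whole molecule, partner A has given up 0.11 e of charge at the transition state, and partner B has taken up 0.11 e of charge at the transition state.

Now the cost. Unless the sentence names something else, read every energy as electronic energy at PBE0-D3(BJ)/def2-SVP on geometries from B3LYP-D3(BJ)/def2-SVP in the gas phase and every barrier as measured from the separated molecules. The climb in the calculation is a barrier that comes to 9.6 kcal/mol in electronic energy above the separated molecules at PBE0-D3(BJ)/def2-SVP//B3LYP-D3(BJ)/def2-SVP in the gas phase. For the bending, the electronic distortion energy of partner A at B3LYP-D3(BJ)/def2-SVP in the gas phase, 15.7 kcal/mol, is larger than that of partner B, 8.7 kcal/mol. Once bent, the two partners meet with an electronic interaction energy of -14.2 kcal/mol between the two distorted partners at the transition state at B3LYP-D3(BJ)/def2-SVP in the gas phase. The step ends with a reaction energy that comes to -67.2 kcal/mol in electronic energy between the separate, relaxed molecules of the two sides at PBE0-D3(BJ)/def2-SVP//B3LYP-D3(BJ)/def2-SVP in the gas phase. With the geometries unchanged, a better level, ωB97M-V/def2-TZVP, gives this step a barrier of 13.6 kcal/mol and a reaction energy of -60.3 kcal/mol.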